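Which end of the new ring is actually closing at the transition state? The step as drawn: `O=[C:5]=[C:8](Cl)Cl.CN(C)C(=O)C[C:3]#[CH:4]>>CN(C)C(=O)C[C:3]1=[CH:4][C:8](Cl)(Cl)[C:5]1=O`. The step drawn here, read from left to right, is a [2+2] cycloaddition of a ketene with an alkyne to a cyclobutenone. Partner A is `O=[C:5]=[C:8](Cl)Cl`, which bears C5 and C8, and partner B is `[CH:4]#[C:3]CC(=O)N(C)C`, which bears C3 and C4.

Start with the atoms. In partner A, C5 carries the oxygen and is double-bonded to C8, and C8 carries both chlorines. In partner B, C4 is the alkyne end with the hydrogen on it, and C3 is the inner alkyne carbon, tied through a methylene to the dimethylamide group. The drawing pairs C5 with C3 and C8 with C4. Two bonds form: C8-C4 and C5-C3. C8-C5 drops to a single bond, and C3-C4, a triple bond in partner B, is drawn double in the product. The product holds a four-membered ring, with the carbonyl and the two chlorines on neighbouring ring carbons and the amide side chain on the alkene carbon next to the carbonyl.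

Note to myself: bond orders are Wiberg bond orders in the IAO basis and charges are IAO charges, at B3LYP-D3(BJ)/def2-SVP. The drawing leaves the timing open. Do the two new bonds grow in step? Which partner hands over electrons? What does it cost to bend each one into shape?

The saddle point has a single imaginary frequency of 173i cm-1. Its geometry gives lengths of 2.76 Å for C8-C4 and 1.74 Å for C5-C3 at the transition state. The product end of the path has a C8-C4 distance of 1.51 Å at the product end of the path and a C5-C3 distance of 1.50 Å. Which of the two has come further? At the transition state, C5-C3 is further along than C8-C4. The bond orders there are a C5-C3 bond order of 0.54 at the transition state and a C8-C4 bond order of 0.14. Put as progress, C5-C3 has made 53% of its change in bond order, and C8-C4 has made 14% of its change in bond order. The two forming bonds have made 34% of their change in bond order on average, and this is an early transition state. Where does the motion of the imaginary mode sit? Of the stretching of the two forming bonds in the imaginary mode, C5-C3 makes up 99%.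

Now the electrons. Partner B has given up 0.27 e of charge at the transition state. Which frontier pairing has the narrower gap? The gap from the HOMO of partner A to the LUMO of partner B at B3LYP-D3(BJ)/def2-SVP, 6.8 eV, is larger than the gap from the HOMO of partner B to the LUMO of partner A at B3LYP-D3(BJ)/def2-SVP, 4.1 eV.

Now the energies. Energies are given in free energy (harmonic, 1 M) at ωB97M-V/def2-TZVP//B3LYP-D3(BJ)/def2-SVP in the gas phase and a barrier is counted from the complex of the two partners, unless something else is named. What does the bending cost each partner? The electronic distortion energy of partner A at B3LYP-D3(BJ)/def2-SVP in the gas phase, 28.0 kcal/mol, is larger than that of partner B, 6.5 kcal/mol. Between the two bent partners the calculation has an electronic interaction energy of -23.7 kcal/mol between the two distorted partners at the transition state at B3LYP-D3(BJ)/def2-SVP in the gas phase.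

How high is the step? The calculation gives a barrier that comes to 24.9 kcal/mol in free energy (harmonic, 1 M) above the complex of the two partners at ωB97M-V/def2-TZVP//B3LYP-D3(BJ)/def2-SVP in the gas phase. And where does it end? The ring product comes with a reaction energy of -45.0 kcal/mol in free energy (harmonic, 1 M) between the minima at the two ends of the path at ωB97M-V/def2-TZVP//B3LYP-D3(BJ)/def2-SVP in the gas phase.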